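Notes to self on a hydrogen shift. What the forecaster could see: the two drawn structures, the list of bonds that change, and the question asked. What it could not see: any number of the calculation, so no length, no bond order and no energy.

The step is `[H]/N=[CH:5]\[CH:9]=[C:4](/N)O>>N=[C:5]=[CH:9][CH:4](N)O`. In the reactant `[H]/N=[CH:5]\[CH:9]=[C:4](/N)O` the hydrogen H5 sits on C5, the carbon that is double-bonded to nitrogen. C5 is joined to C9, and C9 is double-bonded to C4, the carbon that bears the amino group and the hydroxyl group. In the product `N=[C:5]=[CH:9][CH:4](N)O` the former H5 sits on C4. So C5-H5 breaks and C4-H5 forms. Between the two drawings C9-C5 rises to a double bond and C4-C9 drops to a single bond. The reacting atoms H5, C5, C9 and C4 form a ring of four atoms at the transition state.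

Now the forecast. The forecaster reasoned that a hydrogen shift through so small a ring would have poor orbital overlap and should therefore be costly. It thought that the amino and hydroxyl groups stabilise the reactant by donating through the carbon chain into the imine. The forecaster argued that the product would give up this conjugation and would carry a cumulated unit in its place. It expected this loss to add to the barrier and to push the transition state toward the product side. The forecaster judged that the change at C5 from a trigonal to a linear carbon should ease the barrier somewhat. It also thought that C4 would have to pyramidalise, which it expected to cost energy. From these reasons the forecaster guessed a barrier for the step. For the geometry the forecaster reasoned that the breaking bond should be the more stretched of the two partial bonds to hydrogen. It expected the forming bond to be the tighter one, and it concluded that the transition state would be late.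

The RGD1 data set gives the saddle point and the energies: electronic energies at B3LYP-D3/TZVP in the gas phase, each side as the set optimised it. Ours, on the set's geometries, are the bond orders (Wiberg, IAO basis) and the IAO charges, at B3LYP-D3(BJ)/def2-SVP. The set assigned the saddle point to this reaction with a trained classifier, and it reports no path followed from it at a DFT level.

Geometry comes before energy in these notes. For the forming bond the optimised saddle point has C4-H5 measuring 1.56 Å at the transition state. On that distance: the forecast of 1.35 Å for C4-H5 is 0.21 Å shorter than the calculated value. The breaking bond comes next, and the same structure shows C5-H5 measuring 1.42 Å. The forecast of 1.55 Å for C5-H5 is 0.13 Å longer than the calculated value and counts as a hit.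

Next the bond orders of the two bonds to hydrogen. The analysis assigns a C4-H5 bond order of 0.36 and a C5-H5 bond order of 0.45. The carbon frame of the ring shows a C9-C5 bond order of 1.54 and a C4-C9 bond order of 1.07. Expressed as shares of the change between reactant and product: C4-H5 has made 39% of its change in bond order, and C5-H5 has made 51% of its change in bond order. As a single figure for both, the two forming and breaking bonds have made 45% of their change in bond order on average. I also want to keep a synchronicity of 0.87 at the transition state on this page. As to where the saddle point stands between the two sides, the blind forecast that the transition state would be late does not hold: this is a central transition state.

Energies to finish. Between reactant and product the calculation gives a reaction energy that comes to 15.9 kcal/mol. For the back reaction there is a reverse barrier above the product that comes to 55.3 kcal/mol. The forward direction has a barrier above the reactant that comes to 71.2 kcal/mol. Set against this number, the blind forecast of 85.0 kcal/mol for the barrier lies 13.8 kcal/mol over the calculated value.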